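The forecaster could see the drawn structures and which bonds change; it could see no energy, no length and no bond order of the calculation. The step in question takes two molecules to one: `O=[N+]([O-])c1cccc([N:3]=[N+:4]=[N-:9])c1.O=C1OC(=O)[CH:5]=[CH:6]1>>O=C1OC(=O)[C@H:5]2[N:9]=[N:4][N:3](c3cccc([N+](=O)[O-])c3)[C@@H:6]12`. The step drawn here, read from left to right, is a 1,3-dipolar cycloaddition of an azide to an alkene. Partner A is `[N-:9]=[N+:4]=[N:3]c1cccc([N+](=O)[O-])c1`, which bears N3, N4 and N9, and partner B is `O=C1[CH:6]=[CH:5]C(=O)O1`, which bears C5 and C6. N3 carries the aryl ring with the nitro group, N4 is the middle nitrogen and N9 is the end of the chain. C5 and C6 are the alkene carbons of the ring of partner B, and each is joined to a carbonyl carbon. Two bonds form, N3-C6 and N9-C5, and the product has a new five-membered ring of N3, N4, N9, C5 and C6 fused to the old one.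

What could be reasoned from that much? The forecaster reasoned that the two carbonyl groups would leave the alkene poor in electrons and that the nitro group would pull density out of the azide. The forecaster judged that this mismatch and the cost of bending the azide would set the height of the barrier. The forecaster expected N9 to engage C5 closely because the terminal nitrogen should be unencumbered and, it mistakenly supposed, should carry the larger share of the donor character, which in an azide belongs to the substituted nitrogen, here N3. The forecaster expected N3-C6 to stay the longer bond because the aryl ring would draw on the lone pair of N3. The forecaster reasoned that both bonds would still be long at the saddle point while the azide would already have bent. It concluded that the transition state would be central.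

Is there a genuine saddle point to measure? The optimised structure carries a single imaginary frequency of 385i cm-1. What moves in that mode? N3-C6 makes up 44% of the stretching of the two forming bonds in the imaginary mode, and N9-C5 makes up 56% of the stretching of the two forming bonds in the imaginary mode. The first length to ask for belongs to the bond at the aryl nitrogen, and the structure has N3-C6 measuring 2.05 Å at the transition state. The forecast of 2.30 Å for N3-C6 turned out 0.25 Å too long. And the bond at the end of the chain? The same structure has N9-C5 measuring 2.08 Å at the transition state. For this bond, the forecast of 2.10 Å for N9-C5 turned out 0.02 Å too long, which counts as a hit. The path closes with N3-C6 measuring 1.46 Å at the product end of the path and N9-C5 measuring 1.49 Å.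

How far have the bonds come? A distance alone leaves that open. A second measure is needed, and by bond order is meant the Wiberg bond order in the IAO basis, by charge the IAO charge, at B3LYP-D3(BJ)/def2-SVP. The saddle point has a bond order of 0.38 for N3-C6 at the transition state and a bond order of 0.40 for N9-C5. What of the azide and the alkene? The same structure has a bond order of 1.38 for N3-N4, a bond order of 1.41 for C6-C5 and a bond order of 2.09 for N9-N4. Put as progress, N3-C6 stands at 39% of its change in bond order, and N9-C5 stands at 40% of its change in bond order. On average the two forming bonds stand at 40% of their change in bond order. Does the path break into parts? The path runs in one stage. The blind forecast that the transition state would be central does not hold: the saddle point is early.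

Now the energy, which needs a stated reference. Unless something else is named, barriers are counted from the complex of the two partners and given in electronic energy, in the gas phase, at ωB97X-D/def2-TZVP//B3LYP-D3(BJ)/def2-SVP. The step as a whole has a reaction energy that comes to -17.4 kcal/mol in electronic energy between the minima at the two ends of the path at ωB97X-D/def2-TZVP//B3LYP-D3(BJ)/def2-SVP in the gas phase. What does it cost to bring each partner into its shape at the saddle point? The electronic distortion energy of partner B at B3LYP-D3(BJ)/def2-SVP in the gas phase, 8.9 kcal/mol, is smaller than that of partner A, 23.2 kcal/mol. Against that cost stands an electronic interaction energy of -21.2 kcal/mol between the two distorted partners at the transition state at B3LYP-D3(BJ)/def2-SVP in the gas phase. The 23.2 kcal/mol of electronic energy to distort partner A, the 8.9 kcal/mol of electronic energy to distort partner B and the electronic interaction energy of -21.2 kcal/mol between them add up to the barrier of 10.9 kcal/mol in electronic energy above the separated molecules at B3LYP-D3(BJ)/def2-SVP in the gas phase. One height remains to be asked for, and the calculation brings a barrier that comes to 23.5 kcal/mol in electronic energy above the complex of the two partners at ωB97X-D/def2-TZVP//B3LYP-D3(BJ)/def2-SVP in the gas phase. The blind forecast of 22.0 kcal/mol for the barrier in electronic energy above the complex of the two partners at ωB97X-D/def2-TZVP//B3LYP-D3(BJ)/def2-SVP in the gas phase turned out 1.5 kcal/mol too low, which counts as a hit.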